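Which bonds have to be made and which broken in `COC[C:9](=[C:8]=[O:4])[C:3](C)=[O:7].C1C[C:2](=[O:1])C1>>COC[C:9]1=[C:3](C)[O:7][C:2]2(CCC2)[O:1][C:8]1=[O:4]`? Two have to be made: O7-C2 forms and C8-O1 forms. Is anything broken outright? Nothing is, on the drawn structures; what changes elsewhere is bond order. O7-C3 drops to a single bond, C9-C8 drops to a single bond, C2-O1 drops to a single bond, and C3-C9 rises to a double bond.

Now take the two molecules in turn. What do you see in `COC[C:9](=[C:8]=[O:4])[C:3](C)=[O:7]`? It is a ketene: C8 stands double-bonded to C9 and to O4. C9 carries the methoxymethyl group and an acetyl group, whose carbonyl is C3 and O7, with a methyl group on C3. The other molecule, `[O:1]=[C:2]1CCC1`, is cyclobutanone, with C2 double-bonded to O1 and C2 a member of a four-membered ring.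

Read along the ketene from O7 through C3 and C9 to C8. That chain has four atoms, and the carbonyl of cyclobutanone bridges its two ends: O7 bonds to C2, O1 bonds to C8, so a ring closes. How big is it? Count C9, C3, O7, C2, O1, C8: six atoms, two of them ring oxygens.

What does each atom look like in `COC[C:9]1=[C:3](C)[O:7][C:2]2(CCC2)[O:1][C:8]1=[O:4]`? O7 had one neighbour, C3, and now has two, C3 and C2. O1 had one neighbour, C2, and now has two, C2 and C8. C2 had three neighbours and now has four: O7, O1 and two carbons of the four-membered ring, which it shares with the new ring as a spiro centre. At C9 the double bond has moved from the C8 side to the C3 side, and C9 keeps the methoxymethyl group. C8 is now a ring carbonyl, and C8-O4 is drawn double on both sides.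

How high is the barrier to this ring?

Energies are electronic, at B3LYP-D3(BJ)/def2-SVP; the barrier is counted from the complex of the two partners; each number in a solvent rests on single points at the gas-phase geometries and is set against the gas phase; 0.5 kcal/mol or less counts as about the same. The calculation gives this step a barrier of 8.8 kcal/mol in the gas phase. The conductor-like model raises the barrier by 0.6 kcal/mol in acetonitrile and raises it by 0.4 kcal/mol in toluene: the second counts as about the same as in the gas phase. SMD raises the barrier by 0.1 kcal/mol in acetonitrile and lowers it by 0.2 kcal/mol in toluene: both count as about the same as in the gas phase. The two continuum models part most for toluene: SMD gives a barrier 0.6 kcal/mol lower than the conductor-like model. By charge is meant the IAO charge. The labelled atoms are O1 and C2 of the cyclobutanone carbonyl, C3 and O7 of the acetyl group, C8 and O4 of the ketene end, and C9, which carries the methoxymethyl group; at them O7-C2 and C8-O1 form, C3-C9 rises to a double bond, and O7-C3, C9-C8 and C2-O1 drop to single bonds. The labelled atoms bear about as much charge, whatever its sign, at the transition state as at the reactant end of the path. Take 100 steps computed alike whose labelled atoms bear about as much charge, signs aside, at the transition state: acetonitrile in the conductor-like model lowers the barrier in 47 of them, leaves it about the same in 35 and raises it in 18; this step is among the 18 with the higher barrier; in SMD acetonitrile leaves this step's barrier about the same.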